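Reading `COC(OC)[C:1](=[O:7])[CH:2]=[C:9]=[O:8].FC(F)(F)[CH:3]=[O:5]>>COC(OC)[C:1]1=[CH:2][C:9](=[O:8])[O:5][C@H:3](C(F)(F)F)[O:7]1`, the two bonds to make are O7-C3 and C9-O5, and three double bonds have to give way to single bonds. As drawn, from left to right, this step is a [4+2] cycloaddition of an alpha-oxoketene with a carbonyl compound to a 1,3-dioxin-4-one.

Take the oxoketene. Its ketene end is the chain C2, C9, O8: C2 carries one hydrogen and is doubly bonded to C9, and C9 is doubly bonded to O8. C2 is singly bonded to C1, a ketone carbon with O7 as its carbonyl oxygen. The remaining substituent on C1 is a dimethoxymethyl group, one carbon with a hydrogen and two methoxy groups on it. Reading along the chain gives a four-atom stretch, O7, C1, C2, C9, with O7 and C9 as its two ends.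

The partner is trifluoroacetaldehyde. C3 carries one hydrogen and the trifluoromethyl group, and it is doubly bonded to O5. Its two reacting atoms are C3 and O5.

The pairing is O7 with C3 and C9 with O5. O7-C1 drops to a single bond. C3-O5 drops to a single bond. C2-C9 drops to a single bond. C1-C2 rises to a double bond.

What is new in the product is a six-membered ring of O7, C1, C2, C9, O5 and C3. C3 now bears two ring oxygens, its hydrogen and the trifluoromethyl group, and it is drawn as a stereocentre. C1 bears O7, the dimethoxymethyl group and the ring double bond. C9 bears O5 and its carbonyl oxygen O8.

On geometries from B3LYP-D3(BJ)/def2-SVP throughout: electronic energies in the gas phase, with barriers from the complex of the two partners. The two molecules first bind to a complex that lies 8.3 kcal/mol below them at B3LYP-D3(BJ)/def2-SVP; the saddle point lies above that complex and 2.8 kcal/mol below the separated molecules: hence the barriers here count from the complex. The depth of the complex is no sharp number here: in a double-zeta basis close partners borrow each other's basis functions, and that lowers both the complex and the transition state by a few kcal/mol against the separated molecules. This step's barrier is 5.5 kcal/mol at B3LYP-D3(BJ)/def2-SVP and 6.9 kcal/mol at B3LYP-D3(BJ)/def2-TZVP: it moves by +1.4 kcal/mol. The 248 steps of its class computed alike show +1.7 kcal/mol in the median for that change, eight of ten between +0.8 kcal/mol and +2.4 kcal/mol: this step lies inside that span. Add the class's median to a barrier at B3LYP-D3(BJ)/def2-SVP: in eight of ten or more of these steps the sum lay within 0.9 kcal/mol of the barrier at B3LYP-D3(BJ)/def2-TZVP; on a next step of the class allow for as much. On this step itself 5.5 kcal/mol with the median added gives 7.2 kcal/mol, 0.3 kcal/mol from the 6.9 kcal/mol at B3LYP-D3(BJ)/def2-TZVP: within that allowance; with nothing added the two barriers lie 1.4 kcal/mol apart; this step is itself among the 248 steps counted.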